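`CO[C:9]1=[CH:4][C@@H:7]2[C:2](=O)[O:3][C@H:1]1[C:5](C(F)(F)F)=[CH:8]2>>O=[C:2]=[O:3].CO[c:9]1[cH:1][c:5](C(F)(F)F)[cH:8][cH:7][cH:4]1`

`CO[C:9]1=[CH:4][C@@H:7]2[C:2](=O)[O:3][C@H:1]1[C:5](c1ccccc1)=[CH:8]2>>O=[C:2]=[O:3].CO[c:9]1[cH:1][c:5](-c2ccccc2)[cH:8][cH:7][cH:4]1`

The two reactions shown share their class: either one, taken from left to right as drawn, is a retro-Diels-Alder loss of carbon dioxide from the bicyclic adduct of a 2-pyrone and an alkyne.

A single change separates the two structures: the group on C5 is a trifluoromethyl group in the trifluoromethyl member and a phenyl group in the phenyl member. The left-hand side of each reaction holds one bridged lactone. Its bridgeheads are C1 and C7, joined by three bridges of two atoms each: C9 and C4, linked by a double bond, with a methoxy group on C9; C5 and C8, also linked by a double bond; and C2 and O3, with a carbonyl oxygen on C2. The right-hand side holds two molecules: carbon dioxide and a benzene ring bearing the methoxy group and the changed group.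

In both members C7-C2 and C1-O3 break, and no bond forms between atoms that were unbonded on the left-hand side. O3-C2 rises to a double bond, which gives carbon dioxide. The atoms C1, C5, C8, C7, C4 and C9 make up a six-membered carbon ring on the left-hand side, with C8-C5 and C4-C9 as its two double bonds. On the right-hand side they make up the benzene ring, and C7-C8, C7-C4, C5-C1 and C1-C9 gain double-bond character.

On the left-hand side the changed group sits on C5, an atom of C8-C5 and C5-C1, next to C1, which is the bridgehead that gives up O3. On the right-hand side it sits on the ring atom C5, between C1 and C8, with C1 lying between C5 and the methoxy-bearing C9.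

Lower means more negative or less positive, and a lower member is named only where the two differ by more than 1.0 kcal/mol; structures are not part of the comparison: reactants and products are those optimised at B3LYP-D3(BJ)/def2-SVP for both levels; gas phase and electronic energy are common to the four reaction energies; right-hand side less left-hand side, taken between the separate, relaxed molecules of the two sides: that is either member's reaction energy.

The trifluoromethyl member's reaction energy at M06-2X/def2-TZVP amounts to -46.1 kcal/mol, the phenyl member's to -44.1 kcal/mol: a difference of 2.0 kcal/mol, and the trifluoromethyl member lies lower.

The trifluoromethyl member has a reaction energy of -43.3 kcal/mol at ωB97M-V/def2-TZVP, the phenyl member one of -41.6 kcal/mol: the trifluoromethyl member is lower in reaction energy by 1.7 kcal/mol.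

Subtracting the trifluoromethyl member's reaction energy from the phenyl member's gives the energy of a formal exchange: the phenyl member's reaction forwards, the trifluoromethyl member's backwards.

Putting ωB97M-V/def2-TZVP in place of M06-2X/def2-TZVP shifts the trifluoromethyl member's reaction energy by +2.8 kcal/mol and the phenyl member's by +2.5 kcal/mol; the difference was +2.0 kcal/mol and becomes +1.7 kcal/mol: a change of 0.3 kcal/mol.

From 247 reactions of this class 329 pairs were formed and counted: 0.2 kcal/mol is the median size of a difference's change, 2.7 kcal/mol that of a reaction energy's shift; in eight pairs out of ten the change is 0.3 kcal/mol or less; 245 pairs can be ranked at M06-2X/def2-TZVP, and at ωB97M-V/def2-TZVP the ranking is unchanged in 231, reversed in none and lost, as too close, in 14; this pair is one of the pairs counted for the class.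

Looking ahead to the next pair of this class, take the difference at ωB97M-V/def2-TZVP to be its value at M06-2X/def2-TZVP: within 0.3 kcal/mol of that value eight times out of ten; the lower member stays the lower in 231 of 245 pairs that can be ranked; single reaction energies are shifted at least twice as much, 2.7 kcal/mol against 0.2 kcal/mol in the median; the accuracy of either level is not what these counts test.

This pair: a change of 0.3 kcal/mol in the difference, within the 0.3 kcal/mol that covers eight pairs in ten; the ranking is the same both times: the trifluoromethyl member lies lower at M06-2X/def2-TZVP and at ωB97M-V/def2-TZVP.

How often such an estimate holds was counted on some computed cases of the class; for further cases it may hold less often.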